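Notes to self, boat versus chair. The starting structure as drawn: `CO[Si](OC)(OC)[C:1]([S:9][CH2:6][CH:4]=[CH2:3])=[CH2:7]`. C1 carries the trimethoxysilyl group, a single bond to S9 and a double bond to the methylene end C7. S9 also holds the allyl chain, running from C6 through C4 to C3, with a double bond between C4 and C3. C3, C4, C6 and C7 bear hydrogens alone, so the silyl group on C1 is the one substituent among these carbons. Going round the atoms: C7, C1, S9, C6, C4 and C3 make up a chain whose two ends, C7 and C3, join.

Now the change as drawn: `CO[Si](OC)(OC)[C:1]([S:9][CH2:6][CH:4]=[CH2:3])=[CH2:7]>>CO[Si](OC)(OC)[C:1](=[S:9])[CH2:7][CH2:3][CH:4]=[CH2:6]`. C7-C3 forms and S9-C6 breaks. C1-S9 rises to a double bond, C6-C4 rises to a double bond, C7-C1 drops to a single bond and C4-C3 drops to a single bond. The product is `[CH2:6]=[CH:4][CH2:3][CH2:7][C:1](=[S:9])[Si](OC)(OC)OC`. Sulfur now sits doubly bonded to C1, and the allyl double bond stands between C6 and C4.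

Both paths change these same bonds, and they go by two names. The reacting atoms form a ring of six atoms; at the saddle point of the boat path they lie roughly as in the boat form of cyclohexane, at that of the chair path roughly as in its chair form.

The forecaster expected that the chair path would have the lower barrier. It reasoned that a chair should let the ring atoms stagger their substituents, while a boat would force eclipsing. It thought that the long bonds to sulfur would loosen the ring and shrink the chair-boat difference without erasing it. The forecaster pictured the silyl group on C1 closer to C3 and C4 in the boat, and it expected that group to add slightly to the chair preference.

Unless something else is named, an energy here is an electronic energy at ωB97M-V/def2-TZVP on geometries from B3LYP-D3(BJ)/def2-SVP in the gas phase and a barrier is counted from the reactant at its lowest located minimum. The blind forecast that the chair path would have the lower barrier holds: the barrier in electronic energy above the reactant at its lowest located minimum at ωB97M-V/def2-TZVP//B3LYP-D3(BJ)/def2-SVP in the gas phase on the boat path, 32.4 kcal/mol, is higher than that on the chair path, 23.9 kcal/mol. As for the size of the gap, the blind forecast of 3.5 kcal/mol for the gap by which the chair path would lie below the other, both barriers taken in electronic energy above the reactant at its lowest located minimum at ωB97M-V/def2-TZVP//B3LYP-D3(BJ)/def2-SVP in the gas phase, came out 5.0 kcal/mol too small.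

Next, the inside of each saddle point. By bond order is meant the Wiberg bond order in the IAO basis, by charge the IAO charge, at B3LYP-D3(BJ)/def2-SVP. Take the boat path: S9-C6 stands at 61% of its change in bond order at the boat transition state. There, S9-C6 is further along than C7-C3 at the boat transition state. Then the chair path, where S9-C6 stands at 52% of its change in bond order at the chair transition state. On where each saddle point stands between the two ends, the transition state is central in both paths.

Now the two paths side by side. The chair path is favoured over the boat path, of the paths computed, and the barrier in electronic energy above the reactant at its lowest located minimum at ωB97M-V/def2-TZVP//B3LYP-D3(BJ)/def2-SVP in the gas phase of the boat path lies 8.5 kcal/mol above that of the chair path.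

What sets the two transition states apart? Start with what they share: the two paths are about the same in the share of its change in bond order that C7-C3 has made, the charge on C7, the charge on C6 and the charge on C3, all at the transition state. S9 is the atom to look at next: the charge on S9 at the boat transition state, -0.06 e, is more negative than that at the chair transition state, -0.03 e. Then the end of each path: the reaction energy in electronic energy between the reactant and the product, each at its lowest located minimum at ωB97M-V/def2-TZVP//B3LYP-D3(BJ)/def2-SVP in the gas phase on the chair path, -1.9 kcal/mol, and that on the boat path, -1.3 kcal/mol, are about the same. Last item for these notes: the barrier in electronic energy above the reactant at its lowest located minimum at B3LYP-D3(BJ)/def2-SVP in the gas phase on the chair path, 18.0 kcal/mol, is lower than that on the boat path, 24.9 kcal/mol.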